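Which groups sit at the reacting atoms can be read from the drawing of the step, `COc1ccc([C:9]#[N+:4][N-:8]C)cc1.OC[C:3]#[CH:7]>>COc1ccc(-[c:9]2[n:4][n:8](C)[cH:7][c:3]2CO)cc1`: in `C[N-:8][N+:4]#[C:9]c1ccc(OC)cc1` the carbon C9 carries a benzene ring with a methoxy group para to C9, the terminal nitrogen N8 carries a methyl group, and N4 between them carries no substituent, with the formal positive charge on N4 and the formal negative charge on N8; in `[CH:7]#[C:3]CO` the internal alkyne carbon C3 carries a hydroxymethyl group and the terminal alkyne carbon C7 carries one hydrogen. The step drawn here, read from left to right, is a 1,3-dipolar cycloaddition of a nitrile imine to an alkyne. The nitrile imine offers the three-atom chain C9, N4, N8, with a triple bond drawn between C9 and N4 and a single bond drawn between N4 and N8. The alkyne offers the two-atom unit C3 and C7. Two bonds form: C9-C3 joins the aryl-bearing carbon to the substituted alkyne carbon, and N8-C7 joins the methylated nitrogen to the terminal alkyne carbon. At the saddle point the reacting atoms form a ring of five atoms. In the product, `COc1ccc(-[c:9]2[n:4][n:8](C)[cH:7][c:3]2CO)cc1`, the two new bonds close a pyrazole ring, with the hydroxymethyl group on C3 adjacent to the aryl group on C9, and the former triple bonds C9-N4 and C3-C7 are ring bonds of that pyrazole. Both barriers are electronic energies in the gas phase, counted from the complex of the two partners, on geometries from B3LYP-D3(BJ)/def2-SVP. From B3LYP-D3(BJ)/def2-SVP to ωB97M-V/def2-TZVP this step's barrier goes from 7.2 kcal/mol to 9.3 kcal/mol: by +2.1 kcal/mol. Eight of ten of the 121 steps of its class computed alike show a move between +0.7 kcal/mol and +2.5 kcal/mol, with a median of +1.7 kcal/mol: this step lies inside that span. The barrier at ωB97M-V/def2-TZVP of a next step computed alike is estimated by its barrier at B3LYP-D3(BJ)/def2-SVP with the class's median added, give or take 1.0 kcal/mol: eight of ten or more of the steps counted came within the allowance. Taken as it is, this step's barrier at B3LYP-D3(BJ)/def2-SVP misses the one at ωB97M-V/def2-TZVP by 2.1 kcal/mol; with the median added the sum reads 8.9 kcal/mol and misses by 0.4 kcal/mol: within the allowance. This step is itself among the 121 steps counted.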